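Which bonds have to be made and broken in `C[CH:1]=[C:2]=O.C1CC([CH:5]=[O:7])C1>>C[C@@H:1]1[C:2](=O)[O:7][C@H:5]1C1CCC1`? Two new bonds have to be made: C1-C5 and C2-O7. Does anything have to break outright? Nothing does. The other two changes are double bonds that each drop to a single bond: C1-C2 in the ketene on the left and C5-O7 in the aldehyde on the right.

Now take each partner in turn, and you will see what each one brings. In the ketene, two double bonds meet at C2: one runs to C1 and the other to an oxygen. C1 carries a methyl group and one hydrogen, and C2 carries no hydrogen at all. In the aldehyde, C5 is double-bonded to O7 and carries one hydrogen and a cyclobutyl group. None of the bonds of that cyclobutyl group is among the changes, and you find it intact on the right of the arrow.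

Which end of the ketene meets which end of the aldehyde? The labels tell you: C1 meets C5, and C2 meets O7. A ring therefore closes through C1, C2, O7 and C5. Count the ring of the product as drawn: four atoms, three of them carbon and one oxygen. The oxygen on C2 stays double-bonded, and O7 now joins C2 as well, so the product is a lactone.

Do the valences come out right? Check them atom by atom. C1 has its methyl group, its hydrogen, C2 and C5. C2 has C1, O7 and its double-bonded oxygen. C5 has its hydrogen, its cyclobutyl group, C1 and O7. O7 has two single bonds. Every atom is satisfied, and C1 and C5 are drawn as stereocentres in the product.

Each number in a solvent rests on single points at the gas-phase geometries, in electronic energy at B3LYP-D3(BJ)/def2-SVP, and is set against the gas phase; the barrier is counted from the complex of the two partners; up to 0.5 kcal/mol counts as about the same.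

For this step the calculation gives a barrier of 23.5 kcal/mol in the gas phase.

Acetonitrile lowers the barrier by 2.4 kcal/mol in the conductor-like model and lowers it by 2.7 kcal/mol in SMD.

Toluene lowers the barrier by 1.2 kcal/mol in the conductor-like model and lowers it by 1.3 kcal/mol in SMD.

In the conductor-like model the barrier comes out 1.2 kcal/mol lower in acetonitrile than in toluene.

The charges are IAO charges.

The labelled atoms are, as drawn, C1 and C2 of the ketene and C5 and O7 of the aldehyde: C1-C5 and C2-O7 form between them, while C1-C2 and C5-O7 drop to single bonds.

The labelled atoms bear 0.12 e less charge, whatever its sign, at the transition state than at the reactant end of the path.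

Of every 100 steps computed alike whose labelled atoms bear over 0.10 e less charge, signs aside, at the transition state, acetonitrile in the conductor-like model lowers the barrier in 31, leaves it about the same in 38 and raises it in 31: this step is one of the 31 with the lower barrier; in SMD acetonitrile lowers this step's barrier.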